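Notes to self, read the drawing first. The imine `C/[N:2]=[CH:9]/c1cc(F)cc(F)c1` has a methyl group on N2, and C9 carries one hydrogen and a phenyl ring with fluorines at both meta positions. In the other partner, `[NH:8]=[NH:6]`, N8 holds H8 and N6 holds H6. The reaction as drawn: `[NH:8]=[NH:6].C/[N:2]=[CH:9]/c1cc(F)cc(F)c1>>C[NH:2][CH2:9]c1cc(F)cc(F)c1.[N:8]#[N:6]`. The step drawn here, read from left to right, is a transfer of two hydrogens from cis-diimide to an imine. Two bonds form, H8-C9 and H6-N2, and two break, H8-N8 and N6-H6. C9-N2 drops to a single bond, and N6-N8 rises to a triple bond.

The forecaster reasoned that N2 would be the more basic end, with its lone pair and its methyl group. It expected N6-H6 to change before H8-C9. The forecaster thought the aryl ring would make C9 less eager for H8. The forecaster argued that the great stability of dinitrogen should make the step strongly exothermic. From that it expected an early transition state, with the hydrogens still closer to their old nitrogens. The forecaster expected the transfer to run in a single stage. It guessed a barrier typical of concerted transfers to a polarized double bond.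

Now along the path. Unless something else is named, an energy here is an electronic energy at B3LYP-D3(BJ)/def2-SVP in the gas phase, and a barrier is counted from the complex of the two partners. Bond orders are Wiberg bond orders in the IAO basis. Look at H8 and H6: 2% into the stretch of the path in which the bonds change, the electronic energy at B3LYP-D3(BJ)/def2-SVP in the gas phase stands at 1.0 kcal/mol above the complex of the two partners; H8-C9 is 1.97 Å long (bond order 0.07), H6-N2 is 1.71 Å long (0.13), H8-N8 is 1.07 Å long (0.84), N6-H6 is 1.08 Å long (0.78).

Where does the transition state lie? The transition state comes at 36% of the stretch of the path in which the bonds change. On position: the blind forecast that the transition state would be early holds: judged by how far the bond changes have come at the transition state, 24% on average (under 40% early, over 60% late), the transition state is early; the per cent of the stretch says where it lies on the way, which is another measure.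

How high is the barrier? The calculation gives an 8.6 kcal/mol barrier in electronic energy above the complex of the two partners at ωB97M-V/def2-TZVP//B3LYP-D3(BJ)/def2-SVP in the gas phase. Beside it stands a 2.9 kcal/mol barrier in electronic energy above the complex of the two partners at B3LYP-D3(BJ)/def2-SVP in the gas phase. The blind forecast of 24.0 kcal/mol for the barrier in electronic energy above the complex of the two partners at B3LYP-D3(BJ)/def2-SVP in the gas phase came out 21.1 kcal/mol too high.

Do the bonds change together or one after the other? Along the path H8-N8 and H8-C9 change together. For the sequence of N6-H6 and H8-C9: the blind forecast that N6-H6 would change before H8-C9 along the path stays open: the calculation does not settle it. The forecast that the path would run in one stage holds: along the path the bonds change in one stage.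

Now C9 and N2, the atoms that receive H8 and H6: 75% into the stretch of the path in which the bonds change, the electronic energy at B3LYP-D3(BJ)/def2-SVP in the gas phase stands at 36.4 kcal/mol below the complex of the two partners; H8-C9 is 1.12 Å long (bond order 0.80), H6-N2 is 1.02 Å long (0.82), H8-N8 is 1.69 Å long (0.10), N6-H6 is 1.67 Å long (0.10). At 75% of that stretch the path is not yet at its end: the energy there lies 24.6 kcal/mol above the minimum at the product end of the path. The whole step has a reaction energy in electronic energy between the minima at the two ends of the path at B3LYP-D3(BJ)/def2-SVP in the gas phase that comes to -61.0 kcal/mol. On the same geometries the more reliable ωB97M-V/def2-TZVP gives this step a reaction energy of -68.4 kcal/mol.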